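In `CC(C)C[C:2]1([C:8](=O)[N:1]=[N+:5]=[N-:7])CC1>>CC(C)C[C:2]1([N:1]=[C:8]=O)CC1.[N:5]#[N:7]`, C2 is a ring carbon of a cyclopropane that bears an isobutyl group and the carbonyl carbon C8. C8 holds a doubly bonded oxygen and is joined to N1, the nitrogen at the inner end of the azide chain of N1, N5 and N7. As drawn, N5 bears a formal positive charge and N7 a formal negative charge. The reactant `CC(C)C[C:2]1([C:8](=O)[N:1]=[N+:5]=[N-:7])CC1` is thus an acyl azide, and C2 carries no hydrogen. The product side shows two species: the isocyanate `CC(C)CC1(N=C=O)CC1` and dinitrogen `N#N`.

Comparing the two sides atom by atom gives the changes. C2-C8 breaks and C2-N1 forms, so the carbon bearing the ring and the isobutyl group ends up on N1 in place of C8. C2 has four neighbours on both sides and exchanges C8 for N1. N1-N5 breaks, and N5 and N7 leave as dinitrogen. C8-N1 rises to a double bond, so that C8 stands between a doubly bonded nitrogen and a doubly bonded oxygen. N5-N7 rises to a triple bond. As drawn, one bond forms, two break and two others change order. The oxygen on C8 stays where it is, and the carbonyl oxygen of the azide becomes the oxygen of the isocyanate group. The cyclopropane ring appears with its three carbons on both sides, and the isobutyl group is likewise untouched. How high is the barrier to this rearrangement?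

Each number in a solvent rests on single points at the gas-phase geometries, in electronic energy at B3LYP-D3(BJ)/def2-SVP, and is set against the gas phase; the barrier is counted from the minimum at the reactant end of the path; up to 0.5 kcal/mol counts as about the same. For the rearrangement the calculation gives a barrier of 38.5 kcal/mol in the gas phase. In the conductor-like model acetonitrile lowers the barrier by 1.6 kcal/mol and toluene lowers it by 0.9 kcal/mol. In SMD acetonitrile lowers the barrier by 0.9 kcal/mol and toluene lowers it by 0.1 kcal/mol: the second counts as about the same as in the gas phase. Between the conductor-like model and SMD the barrier differs most for toluene: by 0.8 kcal/mol, SMD's being the higher. By charge is meant the IAO charge. The labelled atoms are the ring carbon C2, the carbonyl carbon C8 and the three azide nitrogens N1, N5 and N7; at them C2-N1 forms, C2-C8 and N1-N5 break, and C8-N1 and N5-N7 gain bond order. The labelled atoms bear 0.39 e less charge, whatever its sign, at the transition state than at the reactant end of the path. Of every 100 steps computed alike whose labelled atoms bear over 0.10 e less charge, signs aside, at the transition state, acetonitrile in the conductor-like model lowers the barrier in 31, leaves it about the same in 37 and raises it in 32: this step is one of the 31 with the lower barrier; in SMD acetonitrile lowers this step's barrier. B3LYP-D3(BJ)/def2-SVP puts this step's gas-phase barrier too high: on the same geometries ωB97M-V/def2-TZVP gives 30.6 kcal/mol.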